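Student: For `C[C:7](=[O:4])[CH:2]=[C:6]=[O:1].CS[C:9]#[CH:8]>>CS[c:9]1[o:4][c:7](C)[cH:2][c:6](=[O:1])[cH:8]1`, how far apart do the barriers from two kinds of calculation lie, and what do I allow for on a next step of the same class?

Tutor: Two bonds have to be made, O4-C9 and C6-C8. As drawn, from left to right, this step is a [4+2] cycloaddition of an alpha-oxoketene with an alkyne to a 4H-pyran-4-one.

Take the first molecule, `C[C:7](=[O:4])[CH:2]=[C:6]=[O:1]`. Its chain runs from O4 through C7 and C2 to C6, and beyond C6 stands O1. C7 carries a methyl group and a double bond to O4. C2 carries one hydrogen and a double bond to C6, the ketene carbon, and C6 is double-bonded in turn to O1. O4 and C6 are the two ends of this four-atom stretch.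

The second molecule, `[CH:8]#[C:9]SC`, is a terminal alkyne. C9 carries the methylthio group through its sulfur, C8 carries one hydrogen, and a triple bond joins the two carbons.

Each alkyne carbon meets one end of the stretch: C9 takes O4, and C8 takes C6. No bond breaks outright. O4-C7 drops to a single bond, C7-C2 rises to a double bond, and C2-C6 drops to a single bond. C9-C8 drops to a double bond.

The product, `CS[c:9]1[cH:8][c:6](=[O:1])[cH:2][c:7](C)[o:4]1`, holds a new six-membered ring with O4 as its one oxygen. C9 now bears O4 as well as the methylthio group, and C6 bears C8 and stands in the ring as a carbonyl carbon, with O1 outside the ring.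

Barriers from the separated molecules, in electronic energy, in the gas phase, on geometries optimised at B3LYP-D3(BJ)/def2-SVP. From B3LYP/def2-SVP to B3LYP-D3(BJ)/def2-SVP this step's barrier goes from 11.3 kcal/mol to 5.4 kcal/mol: by -5.9 kcal/mol. Among the 47 steps of its class computed alike the median move is -5.9 kcal/mol; between -7.9 kcal/mol and -5.5 kcal/mol lie eight of ten: this step lies inside that span. For a next step of this class computed alike: add the class's median to the barrier at B3LYP/def2-SVP and allow for 2.0 kcal/mol: so near the sum came to the barrier at B3LYP-D3(BJ)/def2-SVP in eight of ten or more of these steps. Tried on this step: 5.4 kcal/mol expected, 5.4 kcal/mol found at B3LYP-D3(BJ)/def2-SVP: off by 0.0 kcal/mol, inside the allowance. With the geometries unchanged, a better level, ωB97M-V/def2-TZVP, gives this step a barrier of 13.7 kcal/mol.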